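Student: When somebody quotes the barrier of this rearrangement, which number do they mean?

Let us start with the structures. In the reactant `CO[C:1]([O:5][C@H:3](C(F)F)[CH:6]=[CH2:4])=[CH2:8]`, C1 carries a methoxy group, the methylene end C8 and the oxygen O5. O5 is bonded to C3, which bears a difluoromethyl group and the vinyl unit made of C6 and C4. The atoms C8, C1, O5, C3, C6 and C4 form a chain whose two ends can meet. C8-C4 forms and O5-C3 breaks. C1-O5 rises to a double bond, C3-C6 rises to a double bond, C8-C1 drops to a single bond and C6-C4 drops to a single bond. What comes out is the methyl ester `CO[C:1](=[O:5])[CH2:8][CH2:4]/[CH:6]=[CH:3]/C(F)F`. At the transition state the reacting atoms form a ring of six atoms, in a chair shape.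

From the structures alone, the forecaster reasoned that the methoxy group on C1 should help the carbonyl group to develop and should loosen the bond to C3. It thought that no charge separation would be needed. The difluoromethyl group was expected to strengthen the breaking bond somewhat, and the forecaster judged that this would add only slightly to the climb. For the reaction energy, the forecaster argued that a weak single bond to oxygen and a carbon-carbon pi bond would be traded for an ester carbonyl and a new carbon-carbon sigma bond. It also expected the internal alkene to help, so a clearly negative value was guessed.

Now a convention is needed: energies are given in electronic energy at ωB97M-V/def2-TZVP//B3LYP-D3(BJ)/def2-SVP in the gas phase, unless something else is named, and a barrier is counted from the reactant at its lowest located minimum. For the saddle point the calculation gives a barrier in electronic energy above the reactant at its lowest located minimum at ωB97M-V/def2-TZVP//B3LYP-D3(BJ)/def2-SVP in the gas phase that comes to 23.9 kcal/mol. On the height of the climb, the blind forecast of 25.0 kcal/mol for the barrier in electronic energy above the reactant at its lowest located minimum at ωB97M-V/def2-TZVP//B3LYP-D3(BJ)/def2-SVP in the gas phase was 1.1 kcal/mol too high, which counts as a hit. The blind forecast of -21.0 kcal/mol for the reaction energy in electronic energy between the separate, relaxed molecules of the two sides at ωB97M-V/def2-TZVP//B3LYP-D3(BJ)/def2-SVP in the gas phase was 16.2 kcal/mol too high.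

The starting point of the count is one choice. Counting along the path itself, one finds a barrier in electronic energy above the minimum at the reactant end of the path at ωB97M-V/def2-TZVP//B3LYP-D3(BJ)/def2-SVP in the gas phase that comes to 21.2 kcal/mol.

The level of theory is another choice, on the same geometries: the barrier in electronic energy above the reactant at its lowest located minimum in the gas phase, always with the saddle point and the minima on both sides as optimised at B3LYP-D3(BJ)/def2-SVP, comes to 19.3 kcal/mol at B3LYP-D3(BJ)/def2-SVP, 19.3 kcal/mol at B3LYP/6-31G(d), 17.6 kcal/mol at B3LYP-D3(BJ)/def2-TZVP, 24.4 kcal/mol at M06-2X/6-31G(d) and 23.9 kcal/mol at ωB97M-V/def2-TZVP. Against the geometry's own level, in electronic energy in the gas phase, the change from B3LYP-D3(BJ)/def2-SVP to B3LYP/6-31G(d)//B3LYP-D3(BJ)/def2-SVP moves the barrier, counted from the reactant at its lowest located minimum, by 0.0 kcal/mol, which counts as about the same. With the same functional and another basis, in electronic energy in the gas phase, the change from B3LYP-D3(BJ)/def2-SVP to B3LYP-D3(BJ)/def2-TZVP//B3LYP-D3(BJ)/def2-SVP lowers the barrier, counted from the reactant at its lowest located minimum, by 1.7 kcal/mol. Finally, in electronic energy in the gas phase, the change from B3LYP-D3(BJ)/def2-SVP to M06-2X/6-31G(d)//B3LYP-D3(BJ)/def2-SVP raises the barrier, counted from the reactant at its lowest located minimum, by 5.1 kcal/mol.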